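Which groups sit at the reacting atoms of `CS[C:3](=[S:1])[O:9][C@H:7]1CCC[CH2:8]1>>CS[C:3]([SH:1])=[O:9].C1C[CH:7]=[CH:8]C1`? The left side is one molecule, a xanthate ester built on a cyclopentane ring. The ring carbon C7 bears one hydrogen and the oxygen O9. Its ring neighbour C8 is a methylene carbon, and H8 is one of its two hydrogens. The three other ring carbons are methylene groups as well. O9 is bonded to C3, and C3 carries a double bond to the sulfur S1 and a single bond to a second sulfur, which bears a methyl group.

As drawn, from left to right, this step is a Chugaev elimination.

Which atoms are linked in the reacting part of this molecule? The atoms S1, C3, O9, C7, C8 and H8 make up an open chain in the reactant. At the saddle point these reacting atoms form a ring of six atoms.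

Which bonds are made and which are lost? One bond forms and two break. The bond H8-S1 forms, and H8-C8 breaks. C7-O9 breaks as well, and that cut separates the ring from the xanthate part, giving two molecules from one.

What happens to the bonds that stay? C8-C7 rises to a double bond. O9-C3 rises to a double bond, and C3-S1 drops to a single bond. The methyl group, its sulfur and the three other ring carbons keep all their bonds.

What is new in the products? The carbon ring is now cyclopentene, `[CH:8]1=[CH:7]CCC1`, with C7 and C8 each bearing one hydrogen. The other product, `CS[C:3](=[O:9])[SH:1]`, has a carbonyl group at C3, and S1 bears the former H8 as a thiol group.

B3LYP-D3(BJ)/def2-SVP for energies, geometries and harmonic frequencies alike, an ideal gas at 298.15 K and 1 atm; in this class one molecule passes through the saddle point, and barriers count from the reactant at its lowest located minimum. Added here are the changes in zero-point energy and thermal enthalpy and the entropy term, which is minus the temperature times the change in entropy. 29.6 kcal/mol in electronic energy, 24.6 kcal/mol in free energy: a correction of -5.0 kcal/mol. One molecule keeps its translation and nearly all its rotation: the entropy term alone comes to -0.4 kcal/mol. 109 reactions counted for the class: a median correction of -4.8 kcal/mol, four in five between -5.9 kcal/mol and -3.2 kcal/mol; here it lies inside that range. A margin of 1.6 kcal/mol around the electronic barrier less 4.8 kcal/mol took in at least four in five of these reactions: keep it for a further reaction. For this reaction the median correction gives 24.8 kcal/mol, the computed barrier 24.6 kcal/mol: a gap of 0.2 kcal/mol, inside the margin.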